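`C[N:1]([NH:8]N)[CH2:9][CH:3](C)C`

The bonds of this step change in a ring of five reacting atoms at the saddle point, C3, H8, N8, N1 and C9, in the reaction drawn as `C[N:1]([NH:8]N)[CH2:9][CH:3](C)C>>C/[N+:1](=[N:8]/N)[CH2-:9].C[CH2:3]C`. The class of this step gathers steps that start from one molecule, drawn from a public data set and recomputed at one level, in each of which, as here, a carbon-hydrogen bond forms, a carbon-carbon bond breaks, a hydrogen-nitrogen bond breaks and a nitrogen-nitrogen single bond becomes a double bond. Of a structure only the changing bonds, and which of them have an atom in common, decide on membership; 10 non-hydrogen atoms is the largest member's size. The starting molecule holds an open chain of three nitrogen atoms. At one end of the chain stands an amino group, in the middle stands N8 with its hydrogen H8, and at the other end stands N1, which carries a methyl group and the methylene carbon C9. C9 is joined to C3, a carbon with one hydrogen and two methyl groups. In the step, C3-H8 forms, N8-H8 breaks and C3-C9 breaks. The step gives two molecules. One is propane, with C3 as its central carbon, now bearing H8. The other is the nitrogen fragment, in which N1-N8 is a double bond. N1 there carries a formal positive charge, C9 is a methylene end with a formal negative charge, and N8 bears the amino group and no hydrogen. Measured from the minimum at the reactant end of the path, the two barriers share one level, B3LYP-D3(BJ)/def2-SVP in the gas phase, which also gave geometries and harmonic frequencies; in this class one molecule passes through the saddle point. The zero-point energy is the vibrational energy left at absolute zero; the saddle point's share less the starting point's is added to the electronic barrier. This step has an electronic barrier of 69.4 kcal/mol; with zero-point energy it stands at 63.8 kcal/mol: a correction of -5.6 kcal/mol. Over 51 counted steps of the class: a median correction of -5.3 kcal/mol, -6.0 kcal/mol to -4.7 kcal/mol for four in five; this step's correction lies inside that range. An estimate for a further step of the class: its electronic barrier with 5.3 kcal/mol taken off, give or take 0.7 kcal/mol; at least four counted steps in five bear that out. On this step the rule predicts 64.1 kcal/mol, the calculation finds 63.8 kcal/mol, 0.3 kcal/mol away, inside the margin.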